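`C/[N:5]=[N+:7](\C)[N-:6]C(=O)CC#N.Cl[C:3]#[CH:9]`

N5-C9 and N6-C3 are the bonds to be made in `C/[N:5]=[N+:7](\C)[N-:6]C(=O)CC#N.Cl[C:3]#[CH:9]>>C[N:5]1[N:7](C)[N:6](C(=O)CC#N)[C:3](Cl)=[CH:9]1`. As drawn, from left to right, this step is a 1,3-dipolar cycloaddition of an azimine to an alkyne.

Which atoms of the azimine take part? In `C/[N:5]=[N+:7](\C)[N-:6]C(=O)CC#N` a chain of three nitrogen atoms runs from N5 through N7 to N6. N5 bears a methyl group and is double-bonded to N7. N7 bears a second methyl group and a formal positive charge. N6 bears a formal negative charge and is bonded to a carbonyl carbon, whose other neighbour is a methylene group carrying the cyano group.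

What waits at the alkyne? The molecule `[CH:9]#[C:3]Cl` is chloroethyne, with a triple bond between C3 and C9. C3 bears the chlorine atom and C9 the hydrogen atom.

What has to happen to the existing bonds? The drawing marks no bond as broken outright. N5-N7 drops to a single bond. C9-C3 drops to a double bond.

What does the product look like? The structure `C[N:5]1[CH:9]=[C:3](Cl)[N:6](C(=O)CC#N)[N:7]1C` is a five-membered ring of N5, N7, N6, C3 and C9, and its formula carries zero formal charge at each ring atom.

The barriers told here are electronic energies, all at B3LYP-D3(BJ)/def2-SVP; every barrier is taken from the separated molecules; every structure stays as optimised in the gas phase; a solvent model changes the energy alone. In the gas phase this step's barrier is 8.1 kcal/mol; in a conductor-like polarizable continuum model of toluene it is 9.3 kcal/mol, and the shift is +1.2 kcal/mol. Across the 406 steps counted in this class, eight of ten shifts lie from +0.8 kcal/mol to +3.3 kcal/mol, around a median of +2.0 kcal/mol; this step, itself counted, lies within that span. When a further step of the class is taken up, add 2.0 kcal/mol to the value in the gas phase, and the result estimates that step's barrier in the conductor-like model of toluene, in most cases within 1.3 kcal/mol (so far does the span reach from its median); the margin is as wide as the shift scatters in the class and says nothing of a model's accuracy; more than half of the median shift is margin here (1.3 kcal/mol of 2.0 kcal/mol): the direction carries to a further step, the size much less so. For the step at hand, 8.1 kcal/mol plus 2.0 kcal/mol gives 10.1 kcal/mol, beside 9.3 kcal/mol computed in the conductor-like model of toluene, so that 0.8 kcal/mol lies between the two, inside the margin; the barrier in the gas phase, left as it is, lies 1.2 kcal/mol from the value computed in the conductor-like model of toluene.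

How often such an estimate holds was counted on some computed cases of the class; for further cases it may hold less often.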